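What the forecaster could see: the structures, the bonds that change, the level, the medium and the question asked. What it could not see: any number from the calculation.

Drawn out, the step is `COC(=O)[C:9](C(=O)OC)([CH3:5])[Se@:2](C)=[O:7]>>COC(=O)[C:9](C(=O)OC)=[CH2:5].C[Se:2][OH:7]`. The step drawn here, read from left to right, is a selenoxide syn elimination.

Reading the left side: C9 carries two ester groups, Se2 and C5, and C5 is a methyl carbon holding H5. Se2 carries a methyl group and O7. Reading across the arrow: H5-O7 forms, H5-C5 breaks and C9-Se2 breaks. C5-C9 rises to a double bond and Se2-O7 drops to a single bond. The reacting atoms H5, C5, C9, Se2 and O7 make a ring of five atoms at the transition state.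

The forecaster pictured O7 reaching across to H5 in one cyclic passage. It reasoned that the two ester groups on C9 should weaken C9-Se2 and let the carbon end bear partial negative charge. It also expected them to conjugate with the forming double bond. The forecaster judged that H5 had no extra activation and that O7 was only a moderate base. It concluded that the barrier should stay under that of an unactivated alkyl selenoxide. For the geometry, C9-Se2 was expected to stretch clearly and H5-O7 to be partly made. The forecaster argued that heavy-atom motion should keep up with the proton transfer because the ester groups should let C9-Se2 break readily. The transition state would then lie roughly midway between reactant and product.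

Now the calculation, beginning with the carbon-selenium bond. The optimised reactant has C9-Se2 at 2.09 Å at the reactant end of the path, and the saddle point has C9-Se2 at 2.59 Å at the transition state. The forecast of 2.35 Å for C9-Se2 is 0.24 Å shorter than the calculated value.

Next, the bond being made at oxygen. The saddle point has H5-O7 at 1.33 Å. The forecast of 1.35 Å for H5-O7 is 0.02 Å longer than the calculated value and counts as a hit. The path ends with H5-O7 at 0.98 Å at the product end of the path.

The bond being given up at C5 is the third to check. The path opens with H5-C5 at 1.10 Å at the reactant end of the path and passes through H5-C5 at 1.28 Å at the transition state. Around the ring, the saddle point has an angle H5-C5-C9-Se2 of 2° at the transition state.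

The saddle point also has a single imaginary frequency of 830i cm-1, and the mode is worth a look. Of the stretching of the three forming and breaking bonds in the imaginary mode, H5-O7 makes up 58%. Of the stretching of the three forming and breaking bonds in the imaginary mode, C9-Se2 makes up 0%.

Then the electronic side. The charges are IAO charges and the bond orders are of Wiberg's kind, in the IAO basis, at B3LYP-D3(BJ)/def2-SVP. For the two bonds to H5, the saddle point carries an H5-O7 bond order of 0.36 at the transition state and an H5-C5 bond order of 0.53. The heavy-atom bonds show a C9-Se2 bond order of 0.34, a C5-C9 bond order of 1.29 and an Se2-O7 bond order of 1.13.

Charges on the selenium-oxygen pair are next. For selenium the two values are a charge of 1.10 e on Se2 at the reactant end of the path and a charge of 0.76 e on Se2 at the transition state. For oxygen they are a charge of -0.84 e on O7 at the reactant end of the path and a charge of -0.68 e on O7 at the transition state.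

How far has each bond come? H5-O7 has made 44% of its change in bond order, and H5-C5 has made 43% of its change in bond order. At the transition state, H5-O7 and H5-C5 are about equally far along. For the carbon-selenium bond, C9-Se2 has made 54% of its change in bond order at the transition state. On average the three forming and breaking bonds stand at 47% of their change in bond order, with a synchronicity of 0.93 at the transition state. Along the path the bonds change in one stage. The blind forecast that the transition state would be central holds: the transition state is central.

Energies come last. Unless something else is named, an energy here is a free energy (harmonic, 1 M) at ωB97M-V/def2-TZVP on geometries from B3LYP-D3(BJ)/def2-SVP in the gas phase and a barrier is counted from the minimum at the reactant end of the path. The step as a whole comes with a reaction energy of -6.7 kcal/mol in free energy (harmonic, 1 M) between the minima at the two ends of the path at ωB97M-V/def2-TZVP//B3LYP-D3(BJ)/def2-SVP in the gas phase. One check on the medium: going from the gas phase to the SMD (solvation model based on density) continuum model of acetonitrile at B3LYP-D3(BJ)/def2-SVP, in electronic energy, raises the barrier, counted from the reactant at its lowest located minimum, by 2.0 kcal/mol. And the other continuum case: going from the gas phase to the SMD (solvation model based on density) continuum model of toluene at B3LYP-D3(BJ)/def2-SVP, in electronic energy, raises the barrier, counted from the reactant at its lowest located minimum, by 1.1 kcal/mol. Now the climb itself, level by level. The barrier in free energy (harmonic, 1 M) above the minimum at the reactant end of the path in the gas phase, always with the saddle point and the minima on both sides as optimised at B3LYP-D3(BJ)/def2-SVP, comes to 10.7 kcal/mol at B3LYP-D3(BJ)/def2-SVP, 12.8 kcal/mol at B3LYP/6-31G(d), 13.5 kcal/mol at B3LYP-D3(BJ)/def2-TZVP, 17.3 kcal/mol at ωB97X-D/def2-SVP and 20.4 kcal/mol at ωB97M-V/def2-TZVP. The blind forecast of 19.0 kcal/mol for the barrier in free energy (harmonic, 1 M) above the minimum at the reactant end of the path at ωB97M-V/def2-TZVP//B3LYP-D3(BJ)/def2-SVP in the gas phase lies 1.4 kcal/mol under the calculated value and counts as a hit.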